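Read as drawn, the reaction `C[C:7]#[N+:3][O-:4].CO[C@@H](C)[CH:2]=[O:5]>>CO[C@@H](C)[C@H:2]1[O:4][N:3]=[C:7](C)[O:5]1` has a methyl group on C7 and, on C2, a hydrogen and a carbon that bears a methoxy group, a methyl group and a hydrogen. The step drawn here, read from left to right, is a 1,3-dipolar cycloaddition of a nitrile oxide to a carbonyl group. In the nitrile oxide `C[C:7]#[N+:3][O-:4]`, a triple bond joins C7 to N3 and a single bond joins N3 to O4, with a formal positive charge on N3 and a formal negative charge on O4. The aldehyde `CO[C@@H](C)[CH:2]=[O:5]` has its carbonyl group in C2 and O5, and the carbon next to C2 is a stereocentre with a defined configuration. Two bonds form, C7-O5 and O4-C2. O5-C2 drops to a single bond, and C7-N3 is drawn as a double bond in the product, which has no formal charges. That product, `CO[C@@H](C)[C@H:2]1[O:4][N:3]=[C:7](C)[O:5]1`, has a ring of five atoms, running C2, O4, N3, C7, O5. Its C2 bears two ring oxygens and is drawn as a stereocentre with a defined configuration. The structures are the gas-phase ones throughout, and a solvent model is laid on them in single-point calculations; each barrier stands above the separated molecules; every barrier here is an electronic energy at B3LYP-D3(BJ)/def2-SVP. In the gas phase this step's barrier is 8.1 kcal/mol; in a conductor-like polarizable continuum model of acetonitrile it is 11.3 kcal/mol, and the shift is +3.2 kcal/mol. Across the 72 steps counted in this class, the shifts centre on a median of +2.8 kcal/mol, with eight of ten inside +2.3 kcal/mol to +3.5 kcal/mol; this step, itself counted, lies within that span. Should a further step of the class come up, the barrier in the conductor-like model of acetonitrile is estimated as the one in the gas phase plus 2.8 kcal/mol; that estimate has a margin of 0.7 kcal/mol (so far does the span reach from its median); the margin is on the shift alone, not on how true the continuum model is. On the present step 8.1 kcal/mol plus 2.8 kcal/mol comes out at 10.9 kcal/mol; computed in the conductor-like model of acetonitrile, the barrier is 11.3 kcal/mol, a distance of 0.4 kcal/mol, inside the margin; with nothing added the gap would be 3.2 kcal/mol.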